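I start with what is drawn. The reactant is `C[Si:7](C)(C)[CH2:5][C:4](c1ccc(Cl)cc1)=[O:1]`. Si7 carries three methyl groups and is bonded to the methylene carbon C5. C5 is bonded to the carbonyl carbon C4. C4 carries O1 and a ring with a chloro group at the para position. The product is `C[Si:7](C)(C)[O:1][C:4](c1ccc(Cl)cc1)=[CH2:5]`. There the silyl group sits on O1 and C5 is a terminal methylene end.

I list the changes. Si7-O1 forms. Si7-C5 breaks. C5-C4 rises to a double bond. C4-O1 drops to a single bond. One molecule in, one molecule out. Nothing else takes part.

Now the estimate from the structures alone. The forecaster pictured silicon bound to both carbon and oxygen on the way across. It reasoned that silicon tolerates an extra neighbour, so the crossing should be accessible. It also argued that the small ring and the unassisted loss of the silicon-carbon bond should keep the climb from being easy. For the energy balance, the forecaster reasoned that a stronger silicon-oxygen bond would replace a silicon-carbon bond. It thought that giving up the carbonyl double bond for a carbon-carbon one would take back part of this. It expected a small extra help from the ring next to the new double bond. The product should therefore lie below the reactant.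

Before any energy I fix the convention: barriers are counted from the reactant at its lowest located minimum; unless something else is named they are given in electronic energy, in the gas phase, at ωB97M-V/def2-TZVP//B3LYP-D3(BJ)/def2-SVP. For the height of the saddle point, the calculation finds a 30.0 kcal/mol barrier in electronic energy above the reactant at its lowest located minimum at ωB97M-V/def2-TZVP//B3LYP-D3(BJ)/def2-SVP in the gas phase. On the barrier, the blind forecast of 28.0 kcal/mol for the barrier in electronic energy above the reactant at its lowest located minimum at ωB97M-V/def2-TZVP//B3LYP-D3(BJ)/def2-SVP in the gas phase lies 2.0 kcal/mol under the calculated value and counts as a hit. Next the balance between the two sides, which is a reaction energy in electronic energy between the separate, relaxed molecules of the two sides at ωB97M-V/def2-TZVP//B3LYP-D3(BJ)/def2-SVP in the gas phase that comes to -9.0 kcal/mol. The blind forecast of -15.0 kcal/mol for the reaction energy in electronic energy between the separate, relaxed molecules of the two sides at ωB97M-V/def2-TZVP//B3LYP-D3(BJ)/def2-SVP in the gas phase lies 6.0 kcal/mol under the calculated value.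

That is one way of quoting the barrier. I keep the geometries and change the level: the barrier in electronic energy above the reactant at its lowest located minimum in the gas phase, always with the saddle point and the minima on both sides as optimised at B3LYP-D3(BJ)/def2-SVP, comes to 33.7 kcal/mol at B3LYP-D3(BJ)/def2-SVP, 30.5 kcal/mol at M06-2X/def2-TZVP, 36.4 kcal/mol at ωB97X-D/6-311+G(d,p), 35.6 kcal/mol at ωB97X-D/def2-SVP and 30.0 kcal/mol at ωB97M-V/def2-TZVP. I take the shifts one at a time. In electronic energy in the gas phase, the change from B3LYP-D3(BJ)/def2-SVP to M06-2X/def2-TZVP//B3LYP-D3(BJ)/def2-SVP lowers the barrier, counted from the reactant at its lowest located minimum, by 3.2 kcal/mol. In electronic energy in the gas phase, the change from B3LYP-D3(BJ)/def2-SVP to ωB97X-D/6-311+G(d,p)//B3LYP-D3(BJ)/def2-SVP raises the barrier, counted from the reactant at its lowest located minimum, by 2.7 kcal/mol. In electronic energy in the gas phase, the change from B3LYP-D3(BJ)/def2-SVP to ωB97X-D/def2-SVP//B3LYP-D3(BJ)/def2-SVP raises the barrier, counted from the reactant at its lowest located minimum, by 2.0 kcal/mol.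

The medium comes at the end. For toluene, going from the gas phase to the SMD (solvation model based on density) continuum model of toluene at B3LYP-D3(BJ)/def2-SVP, in electronic energy, moves the barrier, counted from the reactant at its lowest located minimum, by 0.7 kcal/mol, which counts as about the same. For acetonitrile, going from the gas phase to the SMD (solvation model based on density) continuum model of acetonitrile at B3LYP-D3(BJ)/def2-SVP, in electronic energy, raises the barrier, counted from the reactant at its lowest located minimum, by 1.5 kcal/mol.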